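Notes to self on this step: `Fc1c(F)c(F)c([N+:2](=[CH2:4])[CH-:8]/[CH:5]=[CH:7]\[CH3:10])c(F)c1F>>Fc1c(F)c(F)c([N:2]([CH3:4])/[CH:8]=[CH:5]\[CH:7]=[CH2:10])c(F)c1F`.

The step drawn here, read from left to right, is a [1,6] shift of hydrogen from a methyl group, cis to the dipole on the far carbon of the vinyl group, to the methylene end of a vinyl azomethine ylide, giving an N-methyl-1-aminodiene.

H10-C4 has to form and H10-C10 has to break. On the left stands a neutral molecule drawn with two formal charges, plus on N2 and minus on C8. N2 has three partners there: a pentafluorophenyl ring, the methylene carbon C4 joined by a double bond, and C8, which bears one hydrogen and the formal minus charge. From C8 the chain runs to C5, then across a cis double bond to C7, and ends at C10, the methyl carbon that carries H10 and two further hydrogens. C4 has two hydrogens on this side.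

The right side has no formal charges. N2 is now an amine nitrogen with three single bonds: to the ring, to C8 and to C4. C4 is a methyl carbon here, with the former H10 as its third hydrogen. N2-C4 drops to a single bond. C5-C8 rises to a double bond, drawn cis, with N2 on C8 and C7 on C5 on the same side. C7-C5 drops to a single bond. C10-C7 rises to a double bond, and C10 ends up as a terminal methylene carbon with two hydrogens. The four carbons C8, C5, C7 and C10 form the diene chain, and N2 sits on its C8 end.

One set of geometries, optimised at B3LYP-D3(BJ)/def2-SVP, serves both levels; reaction energies are differences between the reactant and the product, each at its lowest located minimum; the comparison is of electronic energies in the gas phase.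

This step's reaction energy is -31.9 kcal/mol at M06-2X/def2-TZVP and -33.0 kcal/mol at ωB97M-V/def2-TZVP: the reaction energy shifts by -1.1 kcal/mol.

For this class (127 counted steps), the median shift is -1.7 kcal/mol, with eight of ten between -2.6 kcal/mol and -1.0 kcal/mol; this step is among those counted and lies inside that span.

For a further step of this class, take 1.7 kcal/mol off the value at M06-2X/def2-TZVP, and the result estimates that step's reaction energy at ωB97M-V/def2-TZVP, give or take 0.9 kcal/mol (how far that span reaches from its median); the margin is on the shift between the two levels alone, not on how accurate either level is; 0.9 kcal/mol of margin on a median of 1.7 kcal/mol is more than half: what carries to a further step is the direction of the shift more than its size.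

Applied to this step, the rule turns -31.9 kcal/mol into -33.6 kcal/mol (less 1.7 kcal/mol); the value computed at ωB97M-V/def2-TZVP is -33.0 kcal/mol, a gap of 0.6 kcal/mol, inside the margin; taken over unchanged, the value at M06-2X/def2-TZVP would lie 1.1 kcal/mol from the one at ωB97M-V/def2-TZVP.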